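What could the forecaster see, and what not? It saw the drawn structures, the list of bonds that change, and the questions put to it. It saw no length, no bond order and no energy.

The structures are these. The reactants are `O[CH:2]=[O:3]` and `C[C:8](N)([OH:7])[CH:9](C)C`; the products are `C[C:8](N)=[O:7]` and `C[CH:9](C)[CH:2](O)[OH:3]`. In the second reactant C8 carries a methyl group, an amino group, the hydroxyl oxygen O7 with H7 on it, and the isopropyl carbon C9. Between reactants and products C9-C8 breaks and C2-C9 forms. H7-O7 breaks as well, and O3-H7 forms. As drawn, C8-O7 rises to a double bond and C2-O3 drops to a single bond. The reacting atoms H7, O3, C2, C9, C8 and O7 close a ring of six atoms at the transition state.

What did the forecaster make of this? The forecaster reasoned that C9 is a saturated alkyl carbon with no pi system to help it, so that handing it from C8 to C2 should be very costly. It thought that the amino group on C8 would ease the cost by supporting the developing carbonyl group. It reasoned too that a proton arriving on O3 should make C2 a better partner for C9. Against that, the forecaster judged C2 to be a poor electrophile. On the proton, the forecaster argued that its shift would be the easy part of the change. It reasoned that releasing C9 would need alkoxide character on O7, and that this should favour H7 sitting close to O3 and well away from O7 at the saddle point. The forecaster concluded that the transition state would look late on these bonds.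

The RGD1 data set reports no path followed from this saddle point at a DFT level; it assigned the saddle point to this reaction with a trained classifier. The saddle point and the energies are the set's: electronic energies at B3LYP-D3/TZVP in the gas phase, each side as the set optimised it, each molecule on its own. Ours, at B3LYP-D3(BJ)/def2-SVP on the set's geometries, are the bond orders (Wiberg, IAO basis) and the IAO charges.

Where does the proton sit at the saddle point? The optimised structure has O3-H7 measuring 1.49 Å at the transition state. On that distance, the forecast of 1.05 Å for O3-H7 is 0.44 Å shorter than the calculated value. What of the proton's old partner? The same structure shows H7-O7 measuring 1.03 Å. The forecast of 1.50 Å for H7-O7 is 0.47 Å longer than the calculated value. The bond orders speak to the same two bonds: the saddle point has O3-H7 with a bond order of 0.20 and H7-O7 with a bond order of 0.65.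

How do the two carbon-carbon contacts stand? In the calculation they appear as C2-C9 measuring 2.41 Å and C9-C8 measuring 2.53 Å. A length alone does not say how far a bond has changed, so what has to be known is each bond's share of its change in bond order. For the carbon pair: C2-C9 stands at 32% of its change in bond order, and C9-C8 stands at 66% of its change in bond order. For the proton pair: O3-H7 stands at 24% of its change in bond order, and H7-O7 stands at 25% of its change in bond order. At the transition state, C2-C9 is less advanced than C9-C8. C9-C8 is further along than H7-O7 at the transition state. How evenly do the four bonds change? The bond orders yield a synchronicity of 0.73 at the transition state. And the overall position? On average the four forming and breaking bonds stand at 37% of their change in bond order at the transition state. As to the look of the saddle point, the blind forecast that the transition state would be late does not hold: the transition state is early.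

What remains is the energy. How do the two sides compare? The calculation finds a -12.2 kcal/mol reaction energy. How high is the way back? For the back reaction there is a reverse barrier of 67.7 kcal/mol above the separate products. And how high is the forward climb? The saddle point stands at a barrier above the separate reactants that comes to 55.5 kcal/mol. For this number, the blind forecast of 68.0 kcal/mol for the barrier lies 12.5 kcal/mol over the calculated value.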